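`F[C:10]1=[C:9](F)[C:3](=[O:7])[C:1](=[O:8])[O:4]1>>[O+:8]#[C-:1].F[C:10](=[O:4])[C:9](F)=[C:3]=[O:7]`

`Fc1ccc([C:10]2=[C:9](F)[C:3](=[O:7])[C:1](=[O:8])[O:4]2)cc1>>[O+:8]#[C-:1].Fc1ccc([C:10](=[O:4])[C:9](F)=[C:3]=[O:7])cc1`

One class holds both reactions shown: taken from left to right as drawn, either one is a loss of carbon monoxide from a furan-2,3-dione to an alpha-oxoketene.

Both left-hand sides hold one molecule, a five-membered ring of four carbon atoms and one oxygen atom; both right-hand sides hold two molecules, carbon monoxide and an open-chain ketene. In the ring, C9 and C10 are joined by a double bond, C3 carries O7, C1 carries O8, and O4 links C1 to C10. On the right-hand side, C1 and O8 make up the carbon monoxide, and the ketene holds the chain O7, C3, C9, C10, O4, with C10 as a carbonyl carbon. The bonds O4-C1 and C1-C3 break. The right-hand side has no bond between two atoms that are unbonded on the left: O4-C10 rises to a double bond, C3-C9 rises to a double bond, and C1-O8, double on the left, is triple on the right. C9-C10 drops to a single bond. The one group that is changed stands on C10: a fluorine atom in the fluoro member, a 4-fluorophenyl group in the 4-fluorophenyl member. On each side of either reaction it is attached directly to C10, an atom whose bonds change, and C10 is bonded to O4. The fluorine atom of the 4-fluorophenyl group sits further off, on the ring carbon opposite the one bonded to C10.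

A difference of 1.0 kcal/mol or less is too close to call; above that, the lower reaction energy is the more negative or less positive one; what is compared throughout is the electronic reaction energy at B3LYP-D3(BJ)/def2-SVP; in the solvent model no structure is relaxed again: reactants and products stand as optimised in the gas phase; either member's reaction energy is a difference between the separate, relaxed molecules of the two sides: right-hand side less left-hand side.

For the reaction energy in the gas phase the calculation returns 10.7 kcal/mol for the fluoro member and 31.2 kcal/mol for the 4-fluorophenyl member: a difference of 20.5 kcal/mol, and the fluoro member lies lower.

Taken in a conductor-like polarizable continuum model of toluene, the reaction energy is 11.2 kcal/mol in the fluoro member's case and 32.5 kcal/mol in the 4-fluorophenyl member's; the two differ by 21.3 kcal/mol, with the fluoro member the lower.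

On paper, the 4-fluorophenyl member's reaction forwards and the fluoro member's backwards add up to an exchange, whose energy is the 4-fluorophenyl member's reaction energy less the fluoro member's.

Putting the conductor-like model of toluene in place of the gas phase shifts the fluoro member's reaction energy by +0.5 kcal/mol and the 4-fluorophenyl member's by +1.3 kcal/mol; that takes the difference from +20.5 kcal/mol to +21.3 kcal/mol: a change of 0.8 kcal/mol.

For this class the count runs over 387 pairs, which draw on 281 reactions: signs aside, the median is 1.0 kcal/mol for a reaction energy's shift and 0.2 kcal/mol for a difference's change, and 0.5 kcal/mol bounds the change in eight pairs out of ten; for the 227 pairs that can be ranked in the gas phase, the ranking in the conductor-like model of toluene is the same in 221, reversed in none and too close to call in 6; this pair is one of the pairs counted for the class.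

In the case of one more pair from this class, the difference in the gas phase serves as the estimate in the conductor-like model of toluene, to within 0.5 kcal/mol eight times out of ten; in 221 of the 227 ranked pairs the lower member stays the same; for a single reaction energy the median shift is 1.0 kcal/mol: at least twice a difference's 0.2 kcal/mol; the 0.5 kcal/mol reflects how the differences scatter, not how accurate the continuum model is.

This pair: a change of 0.8 kcal/mol in the difference, outside the 0.5 kcal/mol that covers eight pairs in ten; the fluoro member stays the lower member, in the gas phase and in the conductor-like model of toluene.

How often such an estimate holds was counted on some computed cases of the class; for further cases it may hold less often.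

B3LYP-D3(BJ)/def2-SVP puts the gas-phase reaction energies too high: on the same geometries ωB97M-V/def2-TZVP gives +4.1 kcal/mol for the fluoro member and +23.2 kcal/mol for the 4-fluorophenyl member.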